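How high is the barrier in this step, and how far apart are the two carbons that bond at its transition state?

The step as drawn: `c1(ccc(C(=O)NO)cc1)CN(CCC)C(c1c(O)[c:3]c(c(c1)C(C)C)OC[CH:6]=[CH2:2])=O>>O=C(N(Cc1ccc(cc1)C(NO)=O)CCC)c1c([c:3]2c(c(C(C)C)c1)OC[CH:6][CH2:2]2)O`.

Left side: C3 is the ring carbon carrying the radical. One neighbour of C3 bears the hydroxyl group. The other neighbour bears the ether oxygen of the allyl group, and an isopropyl group sits next to that carbon. From the oxygen, a methylene leads to C6, which is double-bonded to the terminal carbon C2.

Right side: C2 is bonded to C3, and the radical now sits on C6. One bond forms, C2-C3, and C2-C6 falls to a single bond. Nothing breaks in the drawing. The product has a new six-membered ring holding the oxygen.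

In kind, the step is an attack of an aryl radical on an allyl group that closes a six-membered ring.

Two questions about the saddle point, then. How long is C2-C3 there, and has C2-C6 stretched? The transition state has C2-C3 measuring 2.32 Å in the transition structure, alongside C2-C6 measuring 1.34 Å at the saddle. Compare C2-C6 measuring 1.32 Å in the path's first minimum. On the other side of the saddle point, the computation shows C2-C3 at 1.51 Å at the path's product end, alongside C2-C6 measuring 1.48 Å at the product end of the path.

Now the energies. One note on them: gas-phase free energy (low modes after Grimme, 1 atm and 298 K) is meant, counted from the reactant-side minimum. The source of geometries and energies is the neural network potential OrbMol v2. The climb comes out as a 7.6 kcal/mol barrier. Where does the step finish? The calculation puts it at a reaction energy of -39.8 kcal/mol from start to end of the path. The path started from one starting conformer. The potential stands in for ωB97M-V with def2-TZVPD.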